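Which bonds does the step `C[C:4](C)=[N+:9]=[N-:6].Fc1ccc([C:2](c2ccccc2)=[S:1])cc1>>C[C:4]1(C)[N:9]=[N:6][C@:2](c2ccccc2)(c2ccc(F)cc2)[S:1]1` make and change, and where does this step stand in its class?

Two bonds have to be made, C4-S1 and N6-C2, and none has to be cut outright; C4-N9 and S1-C2 each drops to a single bond. As drawn, from left to right, this step is a 1,3-dipolar cycloaddition of a diazo compound to a thiocarbonyl group. The other way round in which these two partners could join is not computed here, so this calculation says nothing on which way round is preferred.

The diazo partner, `C[C:4](C)=[N+:9]=[N-:6]`, is a chain of three heavy atoms, C4, N9 and N6, joined by two double bonds as drawn. C4 is its carbon end and carries two methyl groups. N9, in the middle, has a formal positive charge, and N6, at the end, has a formal negative one. The thiocarbonyl partner, `Fc1ccc([C:2](=[S:1])c2ccccc2)cc1`, is a thioketone with a double bond between C2 and S1. C2 carries a phenyl ring and a second benzene ring, which has a fluorine atom para to C2. The product, `C[C:4]1(C)[N:9]=[N:6][C@:2](c2ccccc2)(c2ccc(F)cc2)[S:1]1`, is one neutral molecule built on a five-membered ring of C4, N9, N6, C2 and S1. Sulfur sits in this ring as a thioether atom between the two carbons. N9 and N6 carry no formal charge on this side, and the double bond between them lies inside the ring. C2 has four different neighbours, namely S1, N6 and the two aryl rings. It is a stereocentre, drawn with one configuration.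

All energies are electronic energies in the gas phase; by reaction energy is meant the difference between the separate, relaxed molecules of the two sides; one set of geometries, optimised at B3LYP-D3(BJ)/def2-SVP, serves both levels. The reaction energy of this step is -16.0 kcal/mol at B3LYP/def2-SVP, -26.9 kcal/mol at B3LYP-D3(BJ)/def2-SVP; that is a shift of -10.9 kcal/mol. In this class, with 71 steps counted, the median shift is -8.1 kcal/mol, with eight of ten between -9.5 kcal/mol and -6.2 kcal/mol; this step, not one of those counted, lies under that span. For a further step of this class, its reaction energy at B3LYP/def2-SVP less 8.1 kcal/mol stands for the one at B3LYP-D3(BJ)/def2-SVP, give or take 1.9 kcal/mol, as far as that span reaches from the median; such a margin covers the move from one level to the other and says nothing of the error left at the second. Applied to this step, the rule turns -16.0 kcal/mol into -24.1 kcal/mol (less 8.1 kcal/mol); the calculation at B3LYP-D3(BJ)/def2-SVP has -26.9 kcal/mol, a gap of 2.8 kcal/mol, outside the margin. On the same geometries the more reliable ωB97M-V/def2-TZVP puts this step's reaction energy about 11 kcal/mol lower than B3LYP-D3(BJ)/def2-SVP does, which would make it about -38 kcal/mol.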